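What leaves the bicyclic compound in `CO[C:6]1=[CH:11][C@@H:10]2[C:9](=O)[O:3][C@H:4]1[C:5](OC)=[C:8]2C>>CO[c:6]1[cH:11][cH:10][c:8](C)[c:5](OC)[cH:4]1.O=[C:9]=[O:3]`, and what becomes of the atoms that stay behind?

The step drawn here, read from left to right, is a retro-Diels-Alder loss of carbon dioxide from the bicyclic adduct of a 2-pyrone and an alkyne.

Start with the two bridgeheads, C10 and C4, each of which carries one hydrogen. C10 is bonded to the carbonyl carbon C9, to C11 and to C8. C4 is bonded to the lactone oxygen O3, to C6 and to C5. One bridge is the lactone link between C9 and O3, and C9 also carries a doubly bonded oxygen. In the second bridge, C6 bears a methoxy group and is double-bonded to C11, which carries a hydrogen. In the third bridge, C5 bears a methoxy group and is double-bonded to C8, which bears a methyl group. In this step C10-C9 and C4-O3 break. O3-C9 rises to a double bond, and C9 departs with its two oxygens as carbon dioxide. C10-C11, C10-C8, C6-C4 and C4-C5 gain double-bond character. The carbons C4, C5, C6, C8, C10 and C11 make up the benzene ring of the product.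

Each barrier stands above the reactant at its lowest located minimum; every structure stays as optimised in the gas phase; a solvent model changes the energy alone; one level serves throughout, B3LYP-D3(BJ)/def2-SVP, and the energies are electronic. For this step the calculation gives a barrier of 16.2 kcal/mol in the gas phase and of 14.5 kcal/mol in a conductor-like polarizable continuum model of acetonitrile: the change of medium shifts the barrier by -1.7 kcal/mol. Across the 367 steps counted in this class, the median of the shifts is -1.0 kcal/mol, and -1.8 kcal/mol to -0.2 kcal/mol is the span of eight in ten; this step is one of the counted; it lies within that span. Should a further step of the class come up, take 1.0 kcal/mol off its barrier in the gas phase to estimate the one in the conductor-like model of acetonitrile, in most cases within 0.8 kcal/mol, the farthest that the span runs from its median; that margin is on the change of medium alone; with 0.8 kcal/mol of margin on 1.0 kcal/mol, eight cases of ten share the sign of the shift, while its size runs from -1.8 kcal/mol to -0.2 kcal/mol. For the step at hand, 16.2 kcal/mol less 1.0 kcal/mol gives 15.2 kcal/mol, beside 14.5 kcal/mol computed in the conductor-like model of acetonitrile, so that 0.7 kcal/mol lies between the two, inside the margin; with nothing taken off the gap would be 1.7 kcal/mol.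

How often such an estimate holds was counted on some computed cases of the class; for further cases it may hold less often.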